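Here is today's case: `[cH:3]1[cH:1][n:2][n:8][cH:7][n:10]1.CS(=O)(=O)[C:9](C)=[CH2:5]>>CS(=O)(=O)[C@@:9]1(C)[C@@H:7]2[N:8]=[N:2][C@@H:1]([CH:3]=[N:10]2)[CH2:5]1`. Start with the alkene. What sits on it? C9 carries a methyl group and a methylsulfonyl group, attached through sulfur, and C5 is a methylene end with two hydrogens. Now the other molecule, `[cH:3]1[cH:1][n:2][n:8][cH:7][n:10]1`: six ring atoms, three of them nitrogen, and each of the three carbons carries one hydrogen. The carbons that react are C1 and C7. What are their neighbours? C1 is bonded to N2 and C3, and C7 stands between N8 and N10, so C7 has two nitrogen neighbours and C1 has one. Walk round the ring from C1 and you pass N2 and N8 on your way to C7; walk the other way and you pass C3 and N10.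

Which bonds must form? You can read two off the product: C1-C5 forms and C7-C9 forms. The methylene end goes to C1, next to N2, and the carbon with the methyl and methylsulfonyl groups goes to C7, between the two nitrogens. What becomes of the alkene? C5-C9 drops to a single bond. In the ring, N2-N8 rises to a double bond and C3-N10 rises to a double bond, and C1-N2, N8-C7, C3-C1 and C7-N10 each drop to a single bond.

That gives you the product, `C[C@@:9]1(S(C)(=O)=O)[CH2:5][C@@H:1]2[CH:3]=[N:10][C@H:7]1[N:8]=[N:2]2`. C1 and C7 are now joined by three bridges of two atoms each: N2 and N8, then C3 and N10, then C5 and C9. Any two of these bridges, with C1 and C7, make a six-membered ring. No atom leaves in this step, and all three nitrogens remain in the product. C1, C7 and C9 are stereocentres as drawn.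

How high is the barrier to this step?

Each number in a solvent rests on single points at the gas-phase geometries, in electronic energy at B3LYP-D3(BJ)/def2-SVP, and is set against the gas phase; the barrier is counted from the complex of the two partners; up to 0.5 kcal/mol counts as about the same. The calculation gives the step a barrier of 25.6 kcal/mol in the gas phase. Acetonitrile lowers the barrier by 2.6 kcal/mol in the conductor-like model and lowers it by 2.2 kcal/mol in SMD. Toluene lowers the barrier by 1.3 kcal/mol in the conductor-like model and lowers it by 0.2 kcal/mol in SMD: the second counts as about the same as in the gas phase. Acetonitrile leaves the barrier 1.3 kcal/mol below where toluene leaves it, both in the conductor-like model. By charge is meant the IAO charge. The labelled atoms are, as drawn, the ring atoms C1, N2, N8, C7, N10 and C3 and the alkene carbons C5 and C9; at them C1-C5 and C7-C9 form, C5-C9, C1-N2, N8-C7, C3-C1 and C7-N10 drop to single bonds, and N2-N8 and C3-N10 rise to double bonds. At the transition state the labelled atoms bear about as much charge, signs aside, as at the reactant end of the path. Take 100 steps computed alike whose labelled atoms bear about as much charge, signs aside, at the transition state: acetonitrile in the conductor-like model lowers the barrier in 51 of them, leaves it about the same in 33 and raises it in 16; this step is among the 51 with the lower barrier; in SMD acetonitrile lowers this step's barrier.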